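Note to self, on this step: `C1CC[N:9](Cc2[n+](noc2[O-])-c2ccc(cc2)C)CC1.C[CH2:2][Br:7]>>[CH2:2](C)[N+:9]1(CCCCC1)Cc1[n+](-c2ccc(C)cc2)noc1[O-].[Br-:7]`. N9-C2 has to form and C2-Br7 has to break. The step is an SN2 attack on an alkyl halide by a tertiary amine. The substrate carries a five-membered ring with a positive nitrogen and an exocyclic oxygen bearing the negative charge, and a para-methylphenyl group sits on that positive nitrogen. A methylene group links the five-membered ring to the nitrogen of a saturated six-membered ring. That nitrogen is N9, neutral in the reactant. In the product N9 is positive and bonded to four carbons, and Br7 stands alone as bromide.

Open questions for later me. How high is the saddle point between these two sides? Does the number depend on the kind of energy quoted? Does it depend on where the count begins?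

For the height of the saddle point, gas-phase electronic energy is meant, measured from the separated molecules, where nothing else is named. OrbMol v2 (a neural network potential) yielded both energies and geometries. The step has a 21.9 kcal/mol barrier above the separate molecules, in electronic energy. The barrier rests on a single starting conformer.

Now the kind of energy. Low modes after Grimme: each vibration's entropy is placed between that of a harmonic oscillator and that of a free rotor, the softer the vibration the closer to the rotor, while zero-point energy and enthalpy stay harmonic. Moving on from the bare electronic energy, free energy (low modes after Grimme, 1 atm and 298 K) in place of electronic energy lifts the barrier measured from the isolated molecules by 15.1 kcal/mol. The same step then has a 37.0 kcal/mol barrier above the separated molecules, in free energy.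

Now the count itself: two partners give two possible zeros. Counting from the two partners' complex instead of the isolated molecules adds 6.4 kcal/mol to the electronic barrier. The same saddle point carries a 28.3 kcal/mol barrier above the partners' complex, in electronic energy. Switching the kind of energy once more, this step has a 29.2 kcal/mol barrier above the two partners' complex, in free energy. The potential aims to copy ωB97M-V in def2-TZVPD.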